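The groups on the reacting atoms stand in the drawing itself, `C[C:7](=[O:4])[N:1](c1cccnc1)[Si:2](C)(C)C>>C/[C:7]([O:4][Si:2](C)(C)C)=[N:1]\c1cccnc1`. As drawn, from left to right, this step is a 1,3-shift of a silyl group from nitrogen to oxygen. The reactant, `C[C:7](=[O:4])[N:1](c1cccnc1)[Si:2](C)(C)C`, is an acetamide whose nitrogen N1 carries three partners: the acetyl carbon C7, the silicon Si2 of a trimethylsilyl group, and a six-membered pyridine ring, attached at the ring carbon meta to the ring nitrogen. C7 bears a methyl group and a double bond to O4, and O4 has no neighbour besides C7. The four neighbours of Si2 are three methyl groups and N1. The product, `C/[C:7](=[N:1]\c1cccnc1)[O:4][Si:2](C)(C)C`, is a silyl imidate. The new bond on this side is Si2-O4, and Si2-N1 is gone. N1-C7 rises to a double bond and C7-O4 drops to a single bond. N1 has two neighbours here, C7 and the ring carbon, and O4 has two as well, C7 and Si2. The product as drawn has a defined geometry at its carbon-nitrogen double bond: the methyl group on C7 and the pyridine ring on N1 stand on the same side, with O4 on the opposite side from the ring. A reaction energy is the difference between the reactant and the product, each at its lowest located minimum; the comparison is of electronic energies in the gas phase; only the level of the energy changes: the geometries are those of B3LYP-D3(BJ)/def2-SVP. The reaction energy of this step is 1.8 kcal/mol at B3LYP-D3(BJ)/def2-SVP, 0.0 kcal/mol at B3LYP-D3(BJ)/def2-TZVP, a shift of -1.8 kcal/mol. Among the 198 steps counted for this class, the same change of level shifts the reaction energy by -1.7 kcal/mol in the median, by -2.3 kcal/mol to -1.5 kcal/mol in eight of ten; among those counted, this step lies inside that span. With a further step of this class in hand, take 1.7 kcal/mol off its reaction energy at B3LYP-D3(BJ)/def2-SVP to estimate the one at B3LYP-D3(BJ)/def2-TZVP, allowing 0.6 kcal/mol (how far the span above reaches from its median); what the margin covers is the shift's spread among the counted steps, not the error of either level. This step by the rule: 1.8 kcal/mol less 1.7 kcal/mol comes to 0.1 kcal/mol, against 0.0 kcal/mol at B3LYP-D3(BJ)/def2-TZVP, a gap of 0.1 kcal/mol, inside the margin.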